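`C=CC[N+:7](=[CH2:8])[O-:5].CO/[CH:2]=[CH:9]/C`

Start with the ring: at the saddle point the reacting atoms N7, C8, C2, C9 and O5 make a ring of five, and every bond that changes in this step lies inside it. The step as drawn: `C=CC[N+:7](=[CH2:8])[O-:5].CO/[CH:2]=[CH:9]/C>>C=CC[N:7]1[CH2:8][C@H:2](OC)[C@@H:9](C)[O:5]1`. On the left stand two partners. One is the nitrone, with the three-atom chain C8, N7, O5: C8 is a methylene end double-bonded to N7, N7 carries the formal plus charge and the allyl group, and O5 carries the formal minus charge. The other is the enol ether, with a carbon-carbon double bond between C2 and C9; C2 holds the methoxy group, C9 holds the methyl group, and the two groups are trans across that double bond as drawn.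

Now walk the atoms. The two ends of the chain meet the two ends of the double bond. C8 bonds to C2, the carbon with the methoxy group, and O5 bonds to C9, the carbon with the methyl group. C8-N7 drops to a single bond, and so does C2-C9. N7-O5 is a single bond on both sides as drawn. The formal charges on N7 and O5 are gone in the product, which has no charged atom as drawn. That product is a saturated five-membered ring running N7, C8, C2, C9, O5 and back to N7. The methoxy group stays on C2, the methyl group stays on C9, and both carbons are stereocentres as drawn. The allyl group on N7 keeps its double bond. The transition state is exo. So how high is the barrier for this step?

No structure was relaxed in a solvent: each number there rests on single points at the gas-phase geometries and is set against the gas phase; energies are electronic, at B3LYP-D3(BJ)/def2-SVP, the barrier counted from the complex of the two partners; 0.5 kcal/mol or less counts as about the same. The calculation finds a barrier of 15.6 kcal/mol in the gas phase for closing this ring. For acetonitrile, the conductor-like model raises the barrier by 1.2 kcal/mol; SMD raises it by 0.6 kcal/mol. For toluene, the conductor-like model raises the barrier by 0.6 kcal/mol; SMD raises it by 0.3 kcal/mol: the second counts as about the same as in the gas phase. Of the two solvents in the conductor-like model, acetonitrile gives the higher barrier, by 0.6 kcal/mol. As drawn, N7 is the one nitrogen in the step, and it stays bonded to both C8 and O5. The charges are IAO charges. The labelled atoms are C8, N7 and O5 of the nitrone and C2 and C9 of the enol ether: at them C8-C2 forms, O5-C9 forms, C8-N7 drops to a single bond, C2-C9 drops to a single bond, and N7-O5 is drawn as a single bond on both sides. The labelled atoms bear 0.34 e less charge, whatever its sign, at the transition state than at the reactant end of the path. Of every 100 steps computed alike whose labelled atoms bear over 0.10 e less charge, signs aside, at the transition state, acetonitrile in the conductor-like model lowers the barrier in 31, leaves it about the same in 36 and raises it in 33: this step is one of the 33 with the higher barrier; in SMD acetonitrile raises this step's barrier. Endo and exo go by the alkene's methyl group here, and not by its ether group.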